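The forecaster thought at once of a ring of five atoms closing in `C[C:5](C)=[N+:4]=[N-:9].C/[CH:6]=[CH:8]\C1CCC1>>C[C:5]1(C)[N:4]=[N:9][C@@H:6](C)[C@H:8]1C1CCC1`.

The step drawn here, read from left to right, is a 1,3-dipolar cycloaddition of a diazo compound to an alkene.

I take the drawing apart before anything else. Partner A is `C[C:5](C)=[N+:4]=[N-:9]`, which bears N4, C5 and N9, and partner B is `C/[CH:6]=[CH:8]\C1CCC1`, which bears C6 and C8. C5 carries two methyl groups. N4 bears the formal plus charge and N9 the formal minus charge. C6 carries a methyl group. C8 carries the cyclobutyl group. The two substituents of the alkene stand cis as drawn. Two bonds form: C5-C8 and N9-C6. C8-C6 drops to a single bond. C5-N4 drops to a single bond too. In the product, N4 and N9 are joined by a double bond. C5, N4, N9, C6 and C8 make up a five-membered ring. That is the whole drawing, and I commit to that reading.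

Now I retell the forecast, one thread at a time. I begin with the lengths. The forecaster reasoned that the highest occupied orbital of partner A should have its largest coefficient on C5. It concluded that C5-C8 should form ahead of N9-C6. The forecaster judged that the electronic bias between the two ends would be modest. From this one would expect C5-C8 to be clearly shorter than N9-C6 at the transition state, though the two should differ only moderately.

Next comes the barrier. The forecaster reasoned, mistakenly, that the two methyl groups on C5 would stabilize the dipole and reduce its reactivity; in fact alkyl groups usually make a diazo compound more reactive. It assumed that the cyclobutyl group would give the alkene no electronic activation. The forecaster argued that the partners would be mismatched, as a nucleophile facing a nucleophile-like alkene. That mismatch should push the barrier up. The forecaster concluded with one firm figure, counted from the complex of the partners.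

The position comes last. The forecaster expected a strongly exothermic step. It inferred that the transition state should lie early, with long forming bonds.

I have three threads to check, and I take the energy at the start. I fix the ground before any number: here the level is ωB97M-V/def2-TZVP//B3LYP-D3(BJ)/def2-SVP in the gas phase, energies are told in electronic energy and a barrier is measured from the complex of the two partners, save where something else is named.

How high is the climb? The calculation gives a barrier of 18.5 kcal/mol in electronic energy above the complex of the two partners at ωB97M-V/def2-TZVP//B3LYP-D3(BJ)/def2-SVP in the gas phase. The blind forecast of 21.0 kcal/mol for the barrier in electronic energy above the complex of the two partners at ωB97M-V/def2-TZVP//B3LYP-D3(BJ)/def2-SVP in the gas phase turned out 2.5 kcal/mol too high.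

And the other end of the step? Here I find a reaction energy that comes to -38.7 kcal/mol in electronic energy between the minima at the two ends of the path at ωB97M-V/def2-TZVP//B3LYP-D3(BJ)/def2-SVP in the gas phase.

Now I go to the saddle point itself. It is a genuine one, with a single imaginary frequency of 431i cm-1. I look at the carbon-carbon contact. The optimised structure has C5-C8 at 2.31 Å at the transition state. The forecast of 2.22 Å for C5-C8 turned out 0.09 Å too short, which counts as a hit.

I move to the carbon-nitrogen contact. The same structure has N9-C6 at 2.24 Å. The forecast of 2.50 Å for N9-C6 turned out 0.26 Å too long. The guess that C5-C8 would be clearly shorter than N9-C6 did not hold: C5-C8 is the longer of the two.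

What does the motion over the saddle look like? Of the stretching of the two forming bonds in the imaginary mode, C5-C8 makes up 55%. Where do these contacts end up? The computed path closes with C5-C8 at 1.55 Å at the product end of the path and N9-C6 at 1.49 Å.

The last thread needs bonding, and I define my terms for it: by bond order is meant the Wiberg bond order in the IAO basis, by charge the IAO charge, at B3LYP-D3(BJ)/def2-SVP. I read the two new contacts: the saddle point has a bond order of 0.32 for C5-C8 at the transition state and a bond order of 0.30 for N9-C6. I read the bonds of the partners as well, with a bond order of 1.25 for C5-N4, a bond order of 1.55 for C8-C6 and a bond order of 2.25 for N4-N9.

How far have the new bonds come? C5-C8 has made 34% of its change in bond order. N9-C6 has made 31% of its change in bond order. The two forming bonds have made 32% of their change in bond order on average. The blind forecast that the transition state would be early holds: this is an early transition state.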